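`COC(=O)[N:6]=[N+:8]=[N-:4].CC(=O)OC[C:3]#[C:9]C`

Ring of five atoms at the saddle point, N6, N8, N4, C3 and C9: that is where the bonds change in `COC(=O)[N:6]=[N+:8]=[N-:4].CC(=O)OC[C:3]#[C:9]C>>COC(=O)[n:6]1[n:8][n:4][c:3](COC(C)=O)[c:9]1C`.

As drawn, from left to right, this step is a 1,3-dipolar cycloaddition of an azide to an alkyne.

Reading the drawing: N6 carries the methoxycarbonyl group, N8 is the middle nitrogen, and N4 is the end nitrogen. In the alkyne, C3 carries the acetoxymethyl group and C9 the methyl group. Two bonds form, N6-C9 and N4-C3, and the product holds a five-membered ring of those same atoms.

Note for later: the saddle point and the minima on both sides were optimised at B3LYP-D3(BJ)/def2-SVP in gas phase. Every other level is a single point on those structures. Two open questions. How high is the barrier at the geometry's own level? And what number does each other level put on this saddle point?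

Unless something else is named, barriers are counted from the separated molecules and given in electronic energy, in the gas phase, at B3LYP-D3(BJ)/def2-SVP. The reference value for these notes is a 13.1 kcal/mol barrier at B3LYP-D3(BJ)/def2-SVP in the gas phase, in electronic energy, above the separated molecules. Swapping the basis set brings an 11.6 kcal/mol barrier at B3LYP-D3(BJ)/6-31G(d)//B3LYP-D3(BJ)/def2-SVP in the gas phase, in electronic energy, above the separated molecules. On that same basis set, the next level brings an 18.1 kcal/mol barrier at B3LYP/6-31G(d)//B3LYP-D3(BJ)/def2-SVP in the gas phase, in electronic energy, above the separated molecules. Back on the original basis set, a different functional brings a 13.7 kcal/mol barrier at PBE0-D3(BJ)/def2-SVP//B3LYP-D3(BJ)/def2-SVP in the gas phase, in electronic energy, above the separated molecules. A third functional on that basis set brings an 18.0 kcal/mol barrier at ωB97X-D/def2-SVP//B3LYP-D3(BJ)/def2-SVP in the gas phase, in electronic energy, above the separated molecules. That third functional with its basis set swapped brings a 19.5 kcal/mol barrier at ωB97X-D/6-311+G(d,p)//B3LYP-D3(BJ)/def2-SVP in the gas phase, in electronic energy, above the separated molecules.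

Now the two ends of the path, in the same sequence of levels. The reference here is a reaction energy of -70.3 kcal/mol at B3LYP-D3(BJ)/def2-SVP in the gas phase, in electronic energy, between the separate, relaxed molecules of the two sides. The basis-set swap brings a reaction energy of -71.6 kcal/mol at B3LYP-D3(BJ)/6-31G(d)//B3LYP-D3(BJ)/def2-SVP in the gas phase, in electronic energy, between the separate, relaxed molecules of the two sides. Its neighbour on that basis set brings a reaction energy of -63.9 kcal/mol at B3LYP/6-31G(d)//B3LYP-D3(BJ)/def2-SVP in the gas phase, in electronic energy, between the separate, relaxed molecules of the two sides. The second functional brings a reaction energy of -78.6 kcal/mol at PBE0-D3(BJ)/def2-SVP//B3LYP-D3(BJ)/def2-SVP in the gas phase, in electronic energy, between the separate, relaxed molecules of the two sides. The third brings a reaction energy of -76.2 kcal/mol at ωB97X-D/def2-SVP//B3LYP-D3(BJ)/def2-SVP in the gas phase, in electronic energy, between the separate, relaxed molecules of the two sides. With its basis set swapped, the third brings a reaction energy of -70.0 kcal/mol at ωB97X-D/6-311+G(d,p)//B3LYP-D3(BJ)/def2-SVP in the gas phase, in electronic energy, between the separate, relaxed molecules of the two sides.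

Last job for these notes: the shift of each barrier from the reference, level by level. Starting with the basis-set swap, set against B3LYP-D3(BJ)/def2-SVP, B3LYP-D3(BJ)/6-31G(d)//B3LYP-D3(BJ)/def2-SVP lowers the barrier, counted from the separated molecules, by 1.5 kcal/mol; both barriers are in electronic energy in the gas phase. For its neighbour, set against B3LYP-D3(BJ)/def2-SVP, B3LYP/6-31G(d)//B3LYP-D3(BJ)/def2-SVP raises the barrier, counted from the separated molecules, by 5.0 kcal/mol; both barriers are in electronic energy in the gas phase. Turning to the second functional, set against B3LYP-D3(BJ)/def2-SVP, PBE0-D3(BJ)/def2-SVP//B3LYP-D3(BJ)/def2-SVP moves the barrier, counted from the separated molecules, by 0.6 kcal/mol: the two values count as about the same; both barriers are in electronic energy in the gas phase. For the third, set against B3LYP-D3(BJ)/def2-SVP, ωB97X-D/def2-SVP//B3LYP-D3(BJ)/def2-SVP raises the barrier, counted from the separated molecules, by 4.9 kcal/mol; both barriers are in electronic energy in the gas phase. Finally, with the third on its swapped basis set, set against B3LYP-D3(BJ)/def2-SVP, ωB97X-D/6-311+G(d,p)//B3LYP-D3(BJ)/def2-SVP raises the barrier, counted from the separated molecules, by 6.4 kcal/mol; both barriers are in electronic energy in the gas phase.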